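Notes to self on this one. The forecaster could see the structures, the bonds that change, the level, the medium and what was asked; it could see no number of the calculation.

The reaction as drawn: `O=C(C[CH2:7][c:1]1[n:3][o:4][c:5](=O)[o:2]1)C(F)(F)F>>O=C(C[CH2:7][N:3]=[C:1]=[O:2])C(F)(F)F.O=[C:5]=[O:4]`. The step drawn here, read from left to right, is a loss of carbon dioxide from a dioxazolone to an isocyanate (the Lossen type).

Reading the drawing: the five-membered ring runs C1, N3, O4, C5, O2 and back to C1. C5 carries a further oxygen as a carbonyl group. C7 is a methylene group on C1, and one more methylene group links it to a ketone bearing a trifluoromethyl group. C7-N3 forms, while C7-C1, N3-O4 and C5-O2 break. The ring atoms C5 and O4 leave as carbon dioxide, and C1, O2 and N3 stay on the chain as the isocyanate.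

The forecaster reasoned that a large driving force would still leave the need to weaken N3-O4 and C7-C1 at once. The forecaster thought that migration to an electron-deficient nitrogen should favour electron-rich groups. It reasoned that the trifluoroacetyl group would slightly lower the migrating aptitude of C7, and it expected a barrier a little above that of a plain alkyl ring of this type. The forecaster pictured C7 bridging C1 and N3 at the transition state. It expected C7-C1 to be stretched well beyond a normal single bond, and it expected C7-N3 to be still long. The forecaster reasoned that bond breaking would be substantially advanced and that bond making would be incomplete. It concluded that the transition state would be central, between the ring and the open products.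

Now the calculation. Barriers are counted from the reactant at its lowest located minimum; unless something else is named they are given in enthalpy, in the gas phase, at ωB97M-V/def2-TZVP//B3LYP-D3(BJ)/def2-SVP. Across the whole step the calculation has a -37.3 kcal/mol reaction energy in enthalpy between the separate, relaxed molecules of the two sides at ωB97M-V/def2-TZVP//B3LYP-D3(BJ)/def2-SVP in the gas phase. The climb to the transition state is a barrier in enthalpy above the reactant at its lowest located minimum at ωB97M-V/def2-TZVP//B3LYP-D3(BJ)/def2-SVP in the gas phase that comes to 40.0 kcal/mol. The blind forecast of 36.0 kcal/mol for the barrier in enthalpy above the reactant at its lowest located minimum at ωB97M-V/def2-TZVP//B3LYP-D3(BJ)/def2-SVP in the gas phase was 4.0 kcal/mol too low.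

Next, the geometry around the migrating carbon. The path opens with C7-C1 at 1.48 Å at the reactant end of the path, and the optimised transition state has C7-C1 at 1.56 Å at the transition state. The forecast of 1.85 Å for C7-C1 was 0.29 Å too long. On the nitrogen side the transition state has C7-N3 at 2.21 Å, against C7-N3 at 1.43 Å at the product end of the path. The blind forecast of 2.05 Å for C7-N3 at the transition state was 0.16 Å too short.

Then the ring itself. The path opens with N3-O4 at 1.41 Å at the reactant end of the path and C5-O2 at 1.39 Å. The transition state has N3-O4 at 1.92 Å at the transition state and C5-O2 at 2.26 Å.

Bond orders give the progress of each bond, and the bond orders are of Wiberg's kind, in the IAO basis and the charges are IAO charges, at B3LYP-D3(BJ)/def2-SVP. C7-N3 has covered 13% of the way to its product bond order at the transition state, and C7-C1 has covered 19% of the way to its product bond order. N3-O4 has covered 65% of the way to its product bond order, and C5-O2 has covered 86% of the way to its product bond order. On average the four forming and breaking bonds stand at 46% of their change in bond order. Along the path C5-O2 changes before C7-C1, and along the path N3-O4 changes before C7-N3. The path runs in one stage. On the character of this structure, the blind forecast that the transition state would be central holds: this is a central transition state.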